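`C[C:9](CO)=[CH2:4].N#Cc1cccc([C:6](=[O:7])[O:3][OH:8])c1>>C[C@@:9]1(CO)[CH2:4][O:8]1.N#Cc1cccc([C:6]([OH:7])=[O:3])c1`

`C[C:9](CO)=[CH2:4].CC(C)[C:6](=[O:7])[O:3][OH:8]>>C[C@:9]1(CO)[CH2:4][O:8]1.CC(C)[C:6]([OH:7])=[O:3]`

The two reactions drawn here belong to one class: read from left to right, each is an epoxidation of an alkene by a peracid (the Prilezhaev reaction).

The single change between the two structures is the group on C6 of the peracid: a cyano-substituted phenyl ring in the 3-cyanophenyl member, an isopropyl group in the isopropyl member. The alkene is methallyl alcohol in both: a terminal methylene, C4, double-bonded to C9, and C9 carrying a methyl group and a hydroxymethyl group. In the peracid, C6 is double-bonded to O7 and singly bonded to O3, O3 is bonded to O8, and O8 carries H8.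

Bond changes, the same for both members: C4-O8 and C9-O8 form, so O8 ends up bridging the two alkene carbons. H8-O7 forms. O8-H8 and O8-O3 break. C4-C9 drops to a single bond, C6-O7 drops to a single bond, and O3-C6 rises to a double bond.

Where the varied group sits: it is bonded directly to C6. C6 keeps its three neighbours while its bonds to O3 and O7 change order, and O3 and O7 are the atoms next to it that lose and gain a bond.

Products: the alkene becomes an epoxide, a three-membered ring of two carbons and one oxygen, with the methyl and hydroxymethyl groups on one ring carbon. The peracid becomes its carboxylic acid: benzoic acid with a meta cyano group in the 3-cyanophenyl member, isobutyric acid in the isopropyl member.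

The energies at both levels rest on the geometries optimised at B3LYP-D3(BJ)/def2-SVP; the kind of energy and the medium stay the same throughout: electronic energy, in the gas phase; which barrier is the lower is said only for gaps over 1.0 kcal/mol; both members' barriers are counted from the separated molecules.

The 3-cyanophenyl member comes to a barrier of 21.0 kcal/mol at M06-2X/def2-TZVP, the isopropyl member to one of 24.0 kcal/mol; the gap is 3.0 kcal/mol, and the lower barrier is the 3-cyanophenyl member's.

At ωB97M-V/def2-TZVP, the 3-cyanophenyl member has a barrier of 17.0 kcal/mol and the isopropyl member one of 20.1 kcal/mol; between the two lies a gap of 3.1 kcal/mol, the 3-cyanophenyl member being the lower.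

The barriers move by -4.0 kcal/mol for the 3-cyanophenyl member and by -3.9 kcal/mol for the isopropyl member between M06-2X/def2-TZVP and ωB97M-V/def2-TZVP; with its sign, as the isopropyl member's barrier less the 3-cyanophenyl member's, the gap reads +3.0 kcal/mol and then +3.1 kcal/mol: a move of 0.1 kcal/mol.

Among 570 counted pairs that 412 reactions of the class form, barriers move by 4.1 kcal/mol in the median, gaps by 0.2 kcal/mol, each taken without its sign; in eight of ten pairs the gap moves by 0.5 kcal/mol at most; counted over the 443 pairs whose gap is called at M06-2X/def2-TZVP: the same order at ωB97M-V/def2-TZVP in 422, the other order in none, too close to call in 21; the count holds this pair too.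

When a further pair of the class is taken up, the estimate of the gap at ωB97M-V/def2-TZVP is the gap at M06-2X/def2-TZVP, to within 0.5 kcal/mol in eight cases of ten; against a gap's 0.2 kcal/mol, a barrier's own median move is 4.1 kcal/mol: twice as much or more; none of these numbers says how accurate either level is.

This pair's gap moves by 0.1 kcal/mol, within the 0.5 kcal/mol that eight of ten keep; the pair's order holds: the 3-cyanophenyl member has the lower barrier at M06-2X/def2-TZVP and at ωB97M-V/def2-TZVP.

How often such an estimate holds was counted on some computed cases of the class; for further cases it may hold less often.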